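What happens to this ring when it reacts, and which of its bonds moves first?

Start with the drawing: `COCc1ccc(-[c:6]2[n:2][s:3][c:9](=O)[o:1]2)s1>>COCc1ccc([C:6]#[N+:2][S-:3])s1.O=[C:9]=[O:1]`. The heterocycle has five atoms. C6 carries the thiophene ring, and that thiophene in turn bears the methoxymethyl group. N2 sits between C6 and S3. C9 stands between S3 and O1 and carries the carbonyl oxygen outside the ring.

As drawn, from left to right, this step is a loss of carbon dioxide from a 1,3,4-oxathiazol-2-one to a nitrile sulfide.

As drawn, C6-O1 and S3-C9 break, and no new bond is marked as forming. C9 leaves with O1 and the carbonyl oxygen, while C6, N2 and S3 stay on the thiophene.

From the structures alone one would expect a single transition state with no intermediate. The forecaster reasoned that S3-C9 would be the weak bond of the two. It thought that the lone pair of O1 would reinforce C6-O1 by conjugation. The forecaster expected S3-C9 to lengthen first and C6-O1 to follow. The forecaster reasoned that both bonds would have to be well stretched before the carbon dioxide could leave, so the transition state should lie late. The forecaster judged that such a ring would need vigorous heating and that the barrier should reflect it.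

Now walk along the path from the reactant end. Barriers are counted from the minimum at the reactant end of the path; unless something else is named they are given in electronic energy, in the gas phase, at B3LYP-D3(BJ)/def2-SVP. The bond orders are of Wiberg's kind, in the IAO basis.

Watch C6-O1 and S3-C9 along the climb: 27% into the stretch of the path in which the bonds change, the electronic energy at B3LYP-D3(BJ)/def2-SVP in the gas phase stands at 26.1 kcal/mol above the minimum at the reactant end of the path; C6-O1 is 1.78 Å long (bond order 0.61), S3-C9 is 2.01 Å long (0.77).

Where does the transition state lie? The transition state lies at 49% of the stretch of the path in which the bonds change.

How high is that saddle point? The calculation gives a 41.9 kcal/mol barrier in electronic energy above the minimum at the reactant end of the path at ωB97M-V/def2-TZVP//B3LYP-D3(BJ)/def2-SVP in the gas phase. The path itself has a 33.8 kcal/mol barrier in electronic energy above the minimum at the reactant end of the path at B3LYP-D3(BJ)/def2-SVP in the gas phase. The blind forecast of 32.0 kcal/mol for the barrier in electronic energy above the minimum at the reactant end of the path at B3LYP-D3(BJ)/def2-SVP in the gas phase was 1.8 kcal/mol too low, which counts as a hit.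

For the position of the saddle point, the blind forecast that the transition state would be late holds: the two breaking bonds have made 62% of their change in bond order at the transition state, on average: by that measure (under 40% early, over 60% late) it is late; where it lies on the way, in per cent of the stretch, is another measure.

Do the two bonds change together or one after the other? C6-O1 is half changed at 33% of the stretch of the path in which the bonds change, and S3-C9 is half changed at 49% of that stretch. At the transition state, C6-O1 is further along than S3-C9. On the sequence, the blind forecast that S3-C9 would change before C6-O1 along the path does not hold: along the path S3-C9 lags behind C6-O1. The forecast that the path would run in one stage holds: the path has a single stage.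

Now look again at C6-O1 and S3-C9: 97% into the stretch of the path in which the bonds change, the electronic energy at B3LYP-D3(BJ)/def2-SVP in the gas phase stands at 19.7 kcal/mol above the minimum at the reactant end of the path; C6-O1 is 2.46 Å long (bond order 0.02), S3-C9 is 2.68 Å long (0.11).

The point at 97% of that stretch is not the path's end: its energy stands 11.9 kcal/mol above the minimum at the product end of the path. The step comes with a reaction energy of 7.8 kcal/mol in electronic energy between the minima at the two ends of the path at B3LYP-D3(BJ)/def2-SVP in the gas phase. With the geometries unchanged, a better level, ωB97M-V/def2-TZVP, gives this step a reaction energy of +17.7 kcal/mol.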